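`Clc1ccccc1-c1cccc[n:3]1.C[C:5](=[O:8])[O:2][OH:9]`

Bonds to make: N3-O9 and H9-O8. Bonds to break: O9-H9 and O9-O2. All four sit in `Clc1ccccc1-c1cccc[n:3]1.C[C:5](=[O:8])[O:2][OH:9]>>Clc1ccccc1-c1cccc[n+:3]1[O-:9].C[C:5]([OH:8])=[O:2]`. As drawn, from left to right, this step is an oxidation of a pyridine at nitrogen to its N-oxide by a peracid.

On the left, the pyridine `Clc1ccccc1-c1cccc[n:3]1` is a six-membered ring with N3 as its one nitrogen, neutral and bonded only to its two ring neighbours. One of those neighbours carries a phenyl ring, and that phenyl ring has chlorine on the carbon next to the bond between the two rings. The peracid `C[C:5](=[O:8])[O:2][OH:9]` is an open chain: a methyl group on C5, C5 double-bonded to O8 and single-bonded to O2, O2 bonded to O9, and O9 capped by H9. The two peroxide oxygens are O2 and O9, and O9 is the one that goes over to N3. H9 goes to O8, the carbonyl oxygen. Inside the acid part, C5-O8 drops to a single bond and O2-C5 rises to a double bond. New on the right: `[O-:9][n+:3]1ccccc1-c1ccccc1Cl` has O9 as a terminal oxygen on N3, with a formal plus charge on N3 and a formal minus charge on O9. Its partner, acetic acid `C[C:5](=[O:2])[OH:8]`, has O2 as the carbonyl oxygen on C5 and O8 as the hydroxyl oxygen bearing H9.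

Electronic energies in the gas phase, barriers from the separated molecules; both levels on geometries from B3LYP-D3(BJ)/def2-SVP. 25.9 kcal/mol at M06-2X/def2-TZVP, 21.6 kcal/mol at ωB97M-V/def2-TZVP: this step's barrier moves by -4.3 kcal/mol between the two. In its class the 58 steps computed alike have a median move of -3.8 kcal/mol; eight of ten of those steps lie between -4.0 kcal/mol and -3.6 kcal/mol: this step lies under the lower end of that span. The class's median added to the barrier at M06-2X/def2-TZVP estimates the barrier at ωB97M-V/def2-TZVP for a next step computed alike, 0.2 kcal/mol being the allowance: of the steps counted, eight of ten or more bear that out. The bare distance between this step's two barriers is 4.3 kcal/mol; after the median is added the sum, 22.1 kcal/mol, stands 0.5 kcal/mol away, outside the allowance. This step belongs to the 58 steps counted.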